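Study notes, structures first: `c1cc(OC)c(O)cc1/C=N/N[c:5]1[cH:8][cH:2]c(cc1)Br.[CH3:3]>>[CH3:3][C@@H:8]1[CH:2]=C(Br)C=C[C:5]1N/N=C/c1ccc(c(O)c1)OC`. The forecaster thought of the methyl carbon C3 attacking the ring carbon C8, at the cost of part of the ring's pi system. In kind, the step is an addition of a small carbon radical to a ring carbon of a six-membered aromatic ring.

As drawn, one bond forms, C8-C3, and C5-C8 and C8-C2 each drop to a single bond. In the product C8 bears C3 and one hydrogen, and C5 is drawn as a carbon radical with the nitrogen on it.

The forecaster reasoned from methyl addition to plain benzene as its reference case. It argued that the unpaired electron of the adduct would be shared over C5, C2 and the ring carbon para to C8. The forecaster expected the lone pair of the nitrogen on C5 to stabilize the density on C5. It reasoned that the nitrogen would also pass this on to the conjugated imine unit, and that the transition state should feel part of the gain. The bromine was expected to have only a small polar effect. The forecaster assumed that the larger pi system would add some dispersion attraction at long range. The forecaster judged hindrance from the nitrogen group to be small. It concluded that the barrier should sit somewhat below the benzene case. The forecaster reasoned that a moderately exothermic addition would stay early. It expected the forming C8-C3 bond to be long at the saddle point, similar to methyl addition to simple arenes.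

Now for the calculation. Structures and energies were computed with the neural network potential OrbMol v2. On conventions, barriers start from the separate molecules, as gas-phase electronic energy.

The energy question comes up front: this step has a 7.7 kcal/mol barrier, and the blind guess of 6.5 kcal/mol for the barrier turned out 1.2 kcal/mol too low. Across the whole step the calculation adds a reaction energy that comes to -19.1 kcal/mol between the separated, relaxed molecules of the two sides. One initial conformer lies behind the barrier.

Then the geometry, ring bonds to begin with. The optimised structures have C5-C8 of length 1.40 Å at the reactant end, C5-C8 measuring 1.42 Å at the saddle point and C5-C8 measuring 1.50 Å at the path's product end. The neighbouring ring bond shows C8-C2 of length 1.38 Å at the path's start, C8-C2 measuring 1.41 Å at the transition state and C8-C2 measuring 1.50 Å at the product end.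

Now the new bond. The adduct carries C8-C3 at 1.55 Å at the path's end. The same bond comes out with a C8-C3 distance of 2.21 Å in the transition structure, and the forecast of 2.30 Å for C8-C3 lay 0.09 Å too long. The potential imitates ωB97M-V in def2-TZVPD. The energy of the separated reactants was raised by four tenths of a kcal/mol, to match DFT on similar steps.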